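Read from the structures of `C=C/[CH:7]=[N+:4](/C)[O-:6].C/[CH:5]=[CH:1]/C(F)(F)F>>C=C[C@@H:7]1[N:4](C)[O:6][C@H:5](C)[C@H:1]1C(F)(F)F`, C7 carries a vinyl group and one hydrogen, N4 carries a methyl group and the formal positive charge, and O6 is the terminal oxygen with the formal negative charge. On the other molecule, C5 carries a methyl group and C1 a trifluoromethyl group, and these two carbons are joined by a trans double bond. The step drawn here, read from left to right, is a 1,3-dipolar cycloaddition of a nitrone to an alkene. C7-C1 and O6-C5 form in the same step, and a ring of five atoms closes through C7, N4, O6, C5 and C1. C7-N4 and C1-C5 each drop to a single bond. The transition state examined here has the exo shape, with methyl as the reference group.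

From these structures, the forecaster reasoned that the vinyl group on C7 stabilises the dipole. That stabilisation would be partly lost at the transition state, which should raise the cost. The dipole would also have to distort and give up some conjugation. The forecaster expected the trifluoromethyl group to help by lowering the orbital energy of the alkene. For the reaction energy, the forecaster argued that two new single bonds in place of two pi bonds should release a great deal of energy. The lost stabilisation of the nitrone and its extended conjugation would temper that release.

The setting, unless another is named: electronic energy, ωB97M-V/def2-TZVP//B3LYP-D3(BJ)/def2-SVP, the gas phase, with a barrier measured from the separated molecules. The calculation gives a barrier that comes to 11.2 kcal/mol above the separated molecules, in electronic energy at ωB97M-V/def2-TZVP//B3LYP-D3(BJ)/def2-SVP in the gas phase. On the height of the climb, the blind forecast of 18.0 kcal/mol for the barrier in electronic energy above the separated molecules at ωB97M-V/def2-TZVP//B3LYP-D3(BJ)/def2-SVP in the gas phase turned out 6.8 kcal/mol too high.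

The kinds of energy can now be taken in turn. With zero-point energy, the saddle point has a barrier that comes to 12.6 kcal/mol above the separated molecules, in electronic energy with zero-point energy at ωB97M-V/def2-TZVP//B3LYP-D3(BJ)/def2-SVP in the gas phase. Enthalpy yields a barrier that comes to 11.9 kcal/mol above the separated molecules, in enthalpy at ωB97M-V/def2-TZVP//B3LYP-D3(BJ)/def2-SVP in the gas phase. Free energy brings a barrier that comes to 26.1 kcal/mol above the separated molecules, in free energy (harmonic, 1 atm) at ωB97M-V/def2-TZVP//B3LYP-D3(BJ)/def2-SVP in the gas phase. With the low modes treated after Grimme, the step has a barrier that comes to 26.8 kcal/mol above the separated molecules, in free energy (low modes after Grimme, 1 atm) at ωB97M-V/def2-TZVP//B3LYP-D3(BJ)/def2-SVP in the gas phase. A free energy for dissolved species refers to a standard state of unit molar concentration, in place of the standard pressure of a gas. On that state, the harmonic treatment yields a barrier that comes to 24.2 kcal/mol above the separated molecules, in free energy (harmonic, 1 M) at ωB97M-V/def2-TZVP//B3LYP-D3(BJ)/def2-SVP in the gas phase. The Grimme treatment of the low modes then yields a barrier that comes to 24.9 kcal/mol above the separated molecules, in free energy (low modes after Grimme, 1 M) at ωB97M-V/def2-TZVP//B3LYP-D3(BJ)/def2-SVP in the gas phase.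

The level of theory is the next thing to vary. Keeping the structures of the saddle point and of the minima on both sides as B3LYP-D3(BJ)/def2-SVP gave them, the barrier in electronic energy above the separated molecules in the gas phase is 6.9 kcal/mol at B3LYP-D3(BJ)/def2-SVP, 9.8 kcal/mol at M06-2X/6-311+G(d,p), 5.6 kcal/mol at PBE0-D3(BJ)/def2-SVP, 11.6 kcal/mol at PBE0-D3(BJ)/def2-TZVP and 11.2 kcal/mol at ωB97M-V/def2-TZVP. Set against B3LYP-D3(BJ)/def2-SVP, M06-2X/6-311+G(d,p)//B3LYP-D3(BJ)/def2-SVP raises the barrier, counted from the separated molecules, by 2.9 kcal/mol; both barriers are in electronic energy in the gas phase. Set against B3LYP-D3(BJ)/def2-SVP, PBE0-D3(BJ)/def2-SVP//B3LYP-D3(BJ)/def2-SVP lowers the barrier, counted from the separated molecules, by 1.3 kcal/mol; both barriers are in electronic energy in the gas phase. Set against B3LYP-D3(BJ)/def2-SVP, PBE0-D3(BJ)/def2-TZVP//B3LYP-D3(BJ)/def2-SVP raises the barrier, counted from the separated molecules, by 4.7 kcal/mol; both barriers are in electronic energy in the gas phase.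

Continuum solvent enters last. At B3LYP-D3(BJ)/def2-SVP, in electronic energy, a conductor-like polarizable continuum model of acetonitrile in place of the gas phase raises the barrier, counted from the separated molecules, by 4.3 kcal/mol. Likewise, at B3LYP-D3(BJ)/def2-SVP, in electronic energy, the SMD (solvation model based on density) continuum model of acetonitrile in place of the gas phase raises the barrier, counted from the separated molecules, by 4.0 kcal/mol. For the other solvent, at B3LYP-D3(BJ)/def2-SVP, in electronic energy, a conductor-like polarizable continuum model of toluene in place of the gas phase raises the barrier, counted from the separated molecules, by 2.3 kcal/mol. Its second model brings at B3LYP-D3(BJ)/def2-SVP, in electronic energy, the SMD (solvation model based on density) continuum model of toluene in place of the gas phase raises the barrier, counted from the separated molecules, by 2.7 kcal/mol.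

The step leads on to the ring. The path ends with a -23.3 kcal/mol reaction energy between the minima at the two ends of the path, in electronic energy at ωB97M-V/def2-TZVP//B3LYP-D3(BJ)/def2-SVP in the gas phase. The step also carries a -14.5 kcal/mol reaction energy between the minima at the two ends of the path, in electronic energy at B3LYP-D3(BJ)/def2-SVP in the gas phase. The calculation reports a -31.6 kcal/mol reaction energy between the separate, relaxed molecules of the two sides, in electronic energy at ωB97M-V/def2-TZVP//B3LYP-D3(BJ)/def2-SVP in the gas phase. The blind forecast of -22.0 kcal/mol for the reaction energy in electronic energy between the separate, relaxed molecules of the two sides at ωB97M-V/def2-TZVP//B3LYP-D3(BJ)/def2-SVP in the gas phase turned out 9.6 kcal/mol too high.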